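Both paths start from the same two molecules, `O=[C:8]=[C:7](F)F` and `COc1ccccc1C[C:4]#[CH:5]`. C8 carries the oxygen and C7 the two fluorines; C4 carries the methylene link to the methoxyphenyl ring, and C5 carries a hydrogen. On either path C7-C8 drops to a single bond, and C4-C5, drawn triple in the reactant, is drawn double in the product. Each path ends in a four-membered ring.

The paths part over which carbon meets which. Along the substituted carbon to carbonyl carbon path, drawn as `O=[C:8]=[C:7](F)F.COc1ccccc1C[C:4]#[CH:5]>>COc1ccccc1C[C:4]1=[CH:5][C:7](F)(F)[C:8]1=O`, C8-C4 forms and C7-C5 forms, and the product is `COc1ccccc1CC1=CC(F)(F)C1=O`. Along the unsubstituted carbon to carbonyl carbon path, drawn as `O=[C:8]=[C:7](F)F.COc1ccccc1C[C:4]#[CH:5]>>COc1ccccc1C[C:4]1=[CH:5][C:8](=O)[C:7]1(F)F`, C8-C5 forms and C7-C4 forms, and the product is `COc1ccccc1C[C:4]1=[CH:5][C:8](=O)[C:7]1(F)F`. The carbonyl carbon C8 ends up bonded to C4 in the former and to C5 in the latter, while the carbon with the two fluorines takes the remaining position.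

By bond order is meant the Wiberg bond order in the IAO basis, by charge the IAO charge, at B3LYP-D3(BJ)/def2-SVP. Several things stand open. How do the charges on the two alkyne carbons compare at the two transition states? How high is each barrier? Which pairing has the smaller one? What do the two products show in reaction energy? And at each transition state, which of the two new bonds has come further?

Where do the transition states stand along the paths? The transition state is early in both paths. On the substituted carbon to carbonyl carbon path, the alkyne carbons carry a charge of 0.05 e on C4 at the transition state of the substituted carbon to carbonyl carbon path and a charge of -0.14 e on C5. On the unsubstituted carbon to carbonyl carbon path, with the pairing reversed, the same two atoms carry a charge of -0.19 e on C5 at the transition state of the unsubstituted carbon to carbonyl carbon path and a charge of 0.10 e on C4.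

What follows is electronic energy at ωB97M-V/def2-TZVP on geometries from B3LYP-D3(BJ)/def2-SVP in the gas phase, with each barrier counted from the separated molecules, wherever nothing else is named. How high are the two barriers? From the substituted carbon to carbonyl carbon path to the unsubstituted carbon to carbonyl carbon path the barrier in electronic energy above the separated molecules at ωB97M-V/def2-TZVP//B3LYP-D3(BJ)/def2-SVP in the gas phase goes down by 1.7 kcal/mol, from 4.9 kcal/mol to 3.2 kcal/mol. The unsubstituted carbon to carbonyl carbon path is favoured over the substituted carbon to carbonyl carbon path, of the paths computed. And the two products? The reaction energy in electronic energy between the separate, relaxed molecules of the two sides at ωB97M-V/def2-TZVP//B3LYP-D3(BJ)/def2-SVP in the gas phase on the substituted carbon to carbonyl carbon path, -76.3 kcal/mol, and that on the unsubstituted carbon to carbonyl carbon path, -76.5 kcal/mol, are about the same.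

What sets the two transition states apart? The synchronicity at the transition state of the unsubstituted carbon to carbonyl carbon path, 0.35, is smaller than that at the transition state of the substituted carbon to carbonyl carbon path, 0.44. Which bond has come further on the substituted carbon to carbonyl carbon path? At the transition state of the substituted carbon to carbonyl carbon path, C7-C5 is less advanced than C8-C4. And on the unsubstituted carbon to carbonyl carbon path, with C4 and C5 exchanged? At the transition state of the unsubstituted carbon to carbonyl carbon path, C8-C5 is further along than C7-C4. Other measures of the two transition states stand side by side: the two paths are about the same in the mean share of their change in bond order that the two forming bonds have made, the charge on C7 and the charge on C8, all at the transition state. The barriers can also be read at the level of the geometries: the barrier in electronic energy above the separated molecules at B3LYP-D3(BJ)/def2-SVP in the gas phase on the unsubstituted carbon to carbonyl carbon path, -2.4 kcal/mol, is lower than that on the substituted carbon to carbonyl carbon path, -0.8 kcal/mol.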